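Let us begin with what the forecaster could see and what it could not: it could see the structures and the list of bonds that change, and it could see no number of the calculation. We put the same thing on the board: `C(=N\NC(N/N=C/c1[c:1](ccnc1)[Cl:8])=N)/c1c(Cl)ccnc1.C[S-:7]>>c1([c:1]([S:7]C)ccnc1)/C=N/N/C(=N\[H])N/N=C/c1c(ccnc1)Cl.[Cl-:8]`. The substrate carries two pyridine rings, each with a chlorine on it, and the labels mark one of them. C1 is the ring carbon that bears Cl8, and S7 is the sulfur of the methanethiolate. On the left the negative charge sits on S7, and on the right it sits on Cl8. C1-S7 forms and C1-Cl8 breaks. In the product S7 carries the methyl group and the ring, and Cl8 stands as chloride. In kind, the step is an attack of an anion on an aromatic carbon that carries a halogen.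

Now the forecaster's thinking. The forecaster reasoned that chloride would be a much more stable anion than the thiolate, so that the step should release energy. That release should give a somewhat early transition state. The forecaster expected C1-Cl8 to be stretched from its usual value at that transition state. C1-S7 should remain longer there than in the product. The forecaster reasoned that the thiolate would bind strongly to the acidic hydrogens of the substrate. It thought that this binding would be partly lost when the sulfur moved to C1, and that the apparent barrier would be raised.

We turn to the calculation. Both geometries and energies are those of OrbMol v2, a neural network potential. Values are gas-phase electronic energy, counted from the partners' complex, where nothing else is named. For the step as a whole we have a -55.6 kcal/mol reaction energy, between the two end minima, with the products together as one complex. At the transition state we read a barrier of 3.0 kcal/mol. The blind guess of 15.0 kcal/mol for the barrier came out 12.0 kcal/mol too high. The path was traced from a single initial conformer.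

How far have the two bonds changed at the saddle point? GFN2-xTB supplied charges and Wiberg bond orders. Here the board gets C1-S7 with a bond order of 0.23 at the saddle and C1-Cl8 with a bond order of 0.97.

Now the bond that forms. In the product we write C1-S7 at 1.78 Å at the path's end. Next to that we write C1-S7 at 2.70 Å in the transition structure. The forecast of 2.20 Å for C1-S7 came out 0.50 Å too short.

We turn to the bond that breaks. The reactant has C1-Cl8 measuring 1.72 Å at the reactant end of the path. Beside it stands C1-Cl8 at 1.74 Å at the saddle point. The guess of 2.03 Å for C1-Cl8 turned out 0.29 Å too long. The potential was built to copy ωB97M-V/def2-TZVPD. The energy of the saddle point was lowered by three tenths of a kcal/mol, a correction fitted to DFT on like steps.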